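`N[CH2:11][CH:6](O)[OH:10].C[C:4]#[CH:2]`

Let us open at the left of the board, with the bonds: in step 1 C2-H10 and C11-C4 form and H10-O10 and C11-C6 break. The two reactants are `NCC(O)O` and `C#CC`. We write them with labels on the atoms that matter, `O[CH:6]([OH:10])[CH2:11][NH2:9]` and `C[C:4]#[CH:2]`. In the amino diol, C11 is the carbon that bears the amino group. C6 is its neighbour with the two hydroxyl groups, and H10 sits on O10, one of those two oxygens. In propyne, C4 bears the methyl group and C2 is the terminal carbon.

What does that leave behind? We trace the reacting atoms with a finger: C2, H10, O10, C6, C11, C4, and round to C2. At the saddle point the reacting atoms form a ring of six atoms. On the product side we read two molecules. One is built on C6, which holds its hydrogen, one hydroxyl group and O10. C6-O10 rises to a double bond. That molecule is `[O:10]=[CH:6]O`, formic acid. Its companion is `[CH2:2]=[C:4](C)[CH2:11][NH2:9]`: C11, with the amino group on it, is bonded to C4, and C2 is a methylene end that holds the former H10. The carbon-carbon bond of the alkyne, drawn triple among the reactants, is drawn double here.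

How far has each bond come at the saddle point? A word on the measure we use: by bond order is meant the Wiberg bond order in the IAO basis, by charge the IAO charge, at B3LYP-D3(BJ)/def2-SVP on the data set's geometries. For the hydrogen transfer we find C2-H10 with a bond order of 0.55 at the saddle point of step 1 and H10-O10 with a bond order of 0.32. For the carbon transfer the optimised structure has C11-C4 with a bond order of 0.24 and C11-C6 with a bond order of 0.48. The two bonds that change their order alone come out as C6-O10 with a bond order of 1.34 and C4-C2 with a bond order of 2.26. In distances, that picture has 1.25 Å for C2-H10 and 2.57 Å for C11-C4 and 1.36 Å for H10-O10 and 2.10 Å for C11-C6.

And how high does this saddle point lie? All energies here are electronic energies, without zero-point or thermal corrections, at B3LYP-D3/TZVP in the gas phase; a barrier counts from the side before its step, each molecule optimised on its own. The RGD1 data set reports no path followed from any of these saddle points at a DFT level: it tied each to its reaction by a trained classifier; the energies, at B3LYP-D3/TZVP, are the set's; the bond orders and charges, at B3LYP-D3(BJ)/def2-SVP on its geometries, are ours. With that said, the calculation gives a barrier of 71.3 kcal/mol for step 1. Beside it we write a reaction energy of -31.2 kcal/mol for step 1. The way back has a reverse barrier of 102.5 kcal/mol for step 1.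

We pause for a note on the labels, which we are about to carry over to the next drawing. One atom, one label, from the first structure to the last: that is our bookkeeping. Among like atoms of a molecule the calculations do not say which one carries a label on.

Now the second step, whose reactants are the acid and the amine we have just drawn, `O[CH:6]=[O:10]` and `C[C:4](=[CH2:2])[CH2:11][NH2:9]`. In step 2 C6-H11 and O10-H9 form and H11-C11 and H9-N9 break. Where do these atoms sit? H11 is on C11, the carbon next to the nitrogen, and H9 is on N9 itself. Opposite them we draw the carbonyl group of the acid, C6 and O10. Round the board we read C6, H11, C11, N9, H9, O10. Here too the reacting atoms form a ring of six atoms at the saddle point.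

On the product side, C6 holds the former H11 and O10 holds the former H9. C6-O10 drops to a single bond. What was the acid is `OCO`, with labels `O[CH2:6][OH:10]`: one carbon with two hydrogens and two hydroxyl groups. In the nitrogen partner, C11-N9 rises to a double bond. That partner is `[H]/N=C\C(=C)C`, with labels `[H]/[N:9]=[CH:11]\[C:4](C)=[CH2:2]`: an imine whose carbon C11 sits next to the carbon-carbon double bond, with one hydrogen on the nitrogen.

Which of the two hydrogen transfers has come further at this saddle point? On the carbon side we read C6-H11 with a bond order of 0.65 at the saddle point of step 2 and H11-C11 with a bond order of 0.25. On the side of nitrogen and oxygen there are O10-H9 with a bond order of 0.20 and H9-N9 with a bond order of 0.70. For the two skeleton bonds we have C11-N9 with a bond order of 1.41 and C6-O10 with a bond order of 1.33. The lengths in this picture are 1.22 Å for C6-H11 and 1.54 Å for O10-H9 and 1.64 Å for H11-C11 and 1.08 Å for H9-N9. The climb comes out as a barrier of 32.4 kcal/mol for step 2. The step's own balance is a reaction energy of 12.9 kcal/mol for step 2. For the way back we note a reverse barrier of 19.4 kcal/mol for step 2.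

That is the last drawing on the board, and we take stock of the bonds. From the first structure to the last, by the labels: C2-H10, C11-C4, C6-H11 and O10-H9 are there at the end and were not at the start; H10-O10, C11-C6, H11-C11 and H9-N9 were there at the start and are not at the end.

Now we lay the two steps end to end on one energy scale. The numbers do not say that a molecule would take this road: the data set holds each step as an entry of its own, and the joining is ours: one entry's product side is the next entry's reactant side, and its energies in the two entries agree within 0.05 kcal/mol. In the middle of the board we have the products of step 1 lying 31.2 kcal/mol below the starting molecules. For the top of the drawing: the highest point of this chain is the saddle point of step 1, 71.3 kcal/mol above the starting molecules. With the two steps set side by side: judged by electronic energy, step 1 is the slowest step of this chain: its barrier, 71.3 kcal/mol, is the largest, and it is also the largest rise to any later saddle point. At the second saddle point: the saddle point of step 2 lies 1.2 kcal/mol above the starting molecules: the products of step 1 lie 31.2 kcal/mol below the starting molecules, and step 2's barrier of 32.4 kcal/mol comes on top of that. And at the right edge of the board: the end of this chain lies 18.3 kcal/mol below the starting molecules.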